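We stand at the reactant end of the path, and the board shows the whole step as drawn: `CC(=O)O[CH2:4][C:1]1([S@:8](C)=[O:2])CCC1>>CC(=O)O[CH:4]=[C:1]1CCC1.C[S:8][OH:2]`. As drawn, from left to right, this step is a sulfoxide syn elimination. Let us read the left side slowly, atom by atom, the way we read any structure on a board. The ring in this reactant has four carbons. C1 belongs to that ring, and it is a quaternary carbon: two ring neighbours, then C4, then S8. S8 is a stereocentre, and it bears a methyl group and the oxygen O2. C4 is a methylene carbon that carries the ester oxygen of an acetate group, and H4 is one of its two hydrogens.

Now the right side. The acetate group is still there on C4, the ring is still there on C1, and C4 and C1 are now joined by a double bond. The second molecule, `C[S:8][OH:2]`, holds the methyl group, S8 and O2, with the former H4 now on O2. Setting the two sides against each other, H4 has left C4 for O2, so H4-C4 breaks and H4-O2 forms. C1-S8 breaks in the same step. C4-C1 rises to a double bond, and S8-O2 drops to a single bond. The ester group and the ring keep their connections as drawn.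

Two conventions go at the top of the board. Unless something else is named, barriers are counted from the minimum at the reactant end of the path and given in electronic energy, in the gas phase, at B3LYP-D3(BJ)/def2-SVP. Bond orders are Wiberg bond orders in the IAO basis and charges are IAO charges.

We keep our eyes on H4-O2, H4-C4 and C1-S8 as we set off along the path: once 3% of the stretch of the path in which the bonds change lies behind, the electronic energy at B3LYP-D3(BJ)/def2-SVP in the gas phase has come to 8.1 kcal/mol above the minimum at the reactant end of the path; H4-O2 measures 2.00 Å (bond order 0.05), H4-C4 measures 1.10 Å (0.89), C1-S8 measures 2.04 Å (0.73).

Where along the path does the transition state lie? 54% of the stretch of the path in which the bonds change lies before the transition state.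

Is that transition state early, central or late when we go by the bonds? Early or late is judged here by the bond orders: on average the three forming and breaking bonds have come 54% of their way at the transition state (early under 40%, late over 60%), which makes it central; the place on the way, in per cent of the stretch, is a second measure. Along the path the bonds change in one stage.

How high does the path stand at that transition state? The calculation gives a barrier that comes to 27.1 kcal/mol in electronic energy above the minimum at the reactant end of the path at B3LYP-D3(BJ)/def2-SVP in the gas phase. Beside it stands a barrier that comes to 39.5 kcal/mol in electronic energy above the minimum at the reactant end of the path at ωB97M-V/def2-TZVP//B3LYP-D3(BJ)/def2-SVP in the gas phase.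

Now we look again at H4-O2, H4-C4 and C1-S8, at the top of the climb: once 54% of the stretch of the path in which the bonds change lies behind, the electronic energy at B3LYP-D3(BJ)/def2-SVP in the gas phase has come to 27.1 kcal/mol above the minimum at the reactant end of the path; H4-O2 measures 1.26 Å (bond order 0.43), H4-C4 measures 1.34 Å (0.46), C1-S8 measures 2.54 Å (0.33). The path goes on beyond the point at 54% of that stretch: the energy there is still 22.9 kcal/mol above the minimum at the product end of the path. The computed step carries a reaction energy of 4.2 kcal/mol in electronic energy between the minima at the two ends of the path at B3LYP-D3(BJ)/def2-SVP in the gas phase. The def2-SVP basis is too small for the bonds of oxidised sulfur. With the geometries unchanged, a better level, ωB97M-V/def2-TZVP, gives this step a reaction energy of +15.1 kcal/mol.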